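On the left stands `C[N+:5](=[CH2:4])[C-:3](C#N)[C:9](C1CCCC1)=[O:1]`: N5 bears a methyl group, holds a methylene end, C4, through a double bond, and has C3 as its third partner, while C3 carries a cyano group. On the right stands `C[N:5]1[CH2:4][O:1][C:9](C2CCCC2)=[C:3]1C#N`. The step drawn here, read from left to right, is a ring closure of an acyl azomethine ylide to a 4-oxazoline.

The reactant is an open chain in which C4, N5, C3, C9 and O1 run in that sequence, with a formal positive charge on N5 and a formal negative charge on C3. C9 is a carbonyl carbon: it bears a cyclopentyl group and is double-bonded to O1. The product is a neutral heterocycle of five ring atoms, one nitrogen, one oxygen and three carbons. The new bond is C4-O1, which joins the two ends of the chain. As drawn, no bond breaks. N5-C4 drops to a single bond, C9-O1 drops to a single bond, and C3-C9 rises to a double bond. On the product side, O1 has two carbon partners, C4 and C9, and N5 has three single bonds, one of them to its methyl group.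

Each reaction energy is taken between the reactant and the product, each at its lowest located minimum; electronic energies in the gas phase are used throughout; both levels are run on one set of geometries, from B3LYP-D3(BJ)/def2-SVP. This step's reaction energy is -6.7 kcal/mol at M06-2X/def2-TZVP and -7.9 kcal/mol at ωB97M-V/def2-TZVP; the shift is -1.2 kcal/mol. For this class (55 counted steps), shifts run from -1.5 kcal/mol to -0.7 kcal/mol in eight cases of ten, with a median of -1.2 kcal/mol; among those counted, this step lies inside that span. With a further step of this class in hand, take 1.2 kcal/mol off its reaction energy at M06-2X/def2-TZVP to estimate the one at ωB97M-V/def2-TZVP, allowing 0.5 kcal/mol, as far as that span reaches from the median; such a margin covers the move from one level to the other and says nothing of the error left at the second. Worked on this step, -6.7 kcal/mol less 1.2 kcal/mol makes -7.9 kcal/mol: the value at ωB97M-V/def2-TZVP, to the tenth; the rule aside, 1.2 kcal/mol separates the value at M06-2X/def2-TZVP from the value at ωB97M-V/def2-TZVP.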